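Which bonds have to be made and which broken in `C/[CH:2]=[N+:7](/C)[O-:1].CS(=O)(=O)/[N:3]=[CH:6]/C>>CS(=O)(=O)[N:3]1[C@@H:2](C)[N:7](C)[O:1][C@@H:6]1C`? As drawn, from left to right, this step is a 1,3-dipolar cycloaddition of a nitrone to an imine.

What is new on the product side? C2-N3 forms, and O1-C6 forms, each joining an atom of one partner to an atom of the other.

What is gone? No atom leaves either partner. C2-N7 drops to a single bond, and N3-C6 drops to a single bond.

What does each partner bring to these bonds? The nitrone has a double bond between C2 and N7. Its C2 carries a methyl group and a hydrogen, its N7 carries a methyl group and the formal positive charge, and O1, bonded to N7, carries the formal negative charge. The imine has a double bond between N3 and C6. Its N3 carries a methylsulfonyl group, attached through sulfur, and its C6 carries a methyl group and a hydrogen.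

What stands on the right of the arrow? One neutral molecule, a five-membered ring running through N3, C2, N7, O1 and C6, with no formal charge on any atom. C2 and C6 are drawn as stereocentres.

Each reaction energy is taken between the separate, relaxed molecules of the two sides; the geometries come from B3LYP-D3(BJ)/def2-SVP and stay the same at both levels; all energies are electronic energies in the gas phase. The reaction energy of this step is -13.6 kcal/mol at B3LYP/def2-SVP, -24.0 kcal/mol at B3LYP-D3(BJ)/def2-SVP, a shift of -10.4 kcal/mol. Within the class, over 73 counted steps, the median shift is -7.5 kcal/mol and eight of ten fall between -8.5 kcal/mol and -6.2 kcal/mol; this step, one of those counted, lies under that span. With a further step of this class in hand, the reaction energy at B3LYP-D3(BJ)/def2-SVP is estimated as the one at B3LYP/def2-SVP less 7.5 kcal/mol, usually to within 1.3 kcal/mol, that span's farthest reach from its median; what the margin covers is the shift's spread among the counted steps, not the error of either level. Applied to this step, the rule turns -13.6 kcal/mol into -21.1 kcal/mol (less 7.5 kcal/mol), where B3LYP-D3(BJ)/def2-SVP gives -24.0 kcal/mol; the difference, 2.9 kcal/mol, is outside the margin.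

How often such an estimate holds was counted on some computed cases of the class; for further cases it may hold less often.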